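The bonds to be made in `C1CC1[N+:8](=[CH2:2])[O-:3].FC(F)[C:9]#[CH:6]>>FC(F)[C:9]1=[CH:6][CH2:2][N:8](C2CC2)[O:3]1` are C2-C6, between the methylene carbon of the nitrone and the terminal carbon of the alkyne, and O3-C9, between the nitrone oxygen and the substituted alkyne carbon, while C2-N8 drops to a single bond and the triple bond C6-C9 drops to a double bond. In the nitrone, N8 stands at the centre of the three-atom unit that runs from C2 through N8 to O3. N8 carries the formal positive charge and a cyclopropyl group, O3 carries the formal negative charge and nothing else, and C2 carries two hydrogens. In the alkyne, C6 bears one hydrogen and C9 bears a difluoromethyl group. The product has a new ring of five atoms, made up of O3, N8, C2, C6 and C9. N8 and O3 carry no formal charge there. O3 now bears C9 as its second neighbour, and C2 now bears C6 as its second heavy-atom neighbour beside N8.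
Of this reaction's class 55 reactions are computed by us and summarised on a card (the numbers of one class's reactions, counted together); each is, as drawn, a 1,3-dipolar cycloaddition of a nitrone to an alkyne; these reactions all pair a nitrone with a terminal alkyne; of each the card counts the path that bonds the substituted carbon of the alkyne to the oxygen end of the dipole. All energies here are electronic, at ωB97M-V/def2-TZVP//B3LYP-D3(BJ)/def2-SVP in the gas phase, and a barrier is measured from the separated molecules. The barriers on the card centre on a median of 10.6 kcal/mol and, for eight of ten, stay between 8.0 kcal/mol and 12.7 kcal/mol. As an estimate for a member left out, the median of the others has a mean absolute error of 1.5 kcal/mol; for 67% of the members it lies within two kcal/mol. For this reaction, left out of the count, the card says 10.6 kcal/mol. The barrier that the calculation finds for this reaction is 9.0 kcal/mol. Held against the range that eight in ten of the card's barriers fill, this barrier lies inside it. The estimate missed by 1.6 kcal/mol, too high; that is about as large as the card's mean error of 1.5 kcal/mol. At the saddle point, the card has C2-C6 between 2.13 Å and 2.20 Å in eight of ten reactions and estimates 2.16 Å; calculated: 2.14 Å; the card has O3-C9 between 2.07 Å and 2.24 Å in eight of ten reactions and estimates 2.16 Å; calculated: 2.15 Å.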